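Start with the reactant, `C[C:2](=[O:3])/[CH:1]=[C:7](\[CH3:5])c1ccncc1`, and ask which groups sit where. C2 is a carbonyl carbon, double-bonded to O3, and it carries a methyl group. Its neighbour C1 is a CH carbon, double-bonded to C7. C7 bears a pyridine ring and the methyl carbon C5, and H5 is one of the hydrogens on C5.

Now take the whole step with its labels: `C[C:2](=[O:3])/[CH:1]=[C:7](/c1ccncc1)[CH3:5]>>C/[C:2]([OH:3])=[CH:1]/[C:7](c1ccncc1)=[CH2:5]`. The step drawn here, read from left to right, is a [1,5] sigmatropic shift of hydrogen from a methyl group, cis to the carbonyl group, to the oxygen of an enone or enal, giving a dienol. You can read the drawn changes straight off the two sides. H5-O3 forms and H5-C5 breaks. C5-C7 rises to a double bond, C1-C7 drops to a single bond, C1-C2 rises to a double bond, and C2-O3 drops to a single bond.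

What might you expect from these structures alone? The forecaster reasoned that turning a ketone into an enol costs energy, so the step should be clearly endothermic. The forecaster concluded that such a hydrogen transfer should have a late transition state. The forecaster expected H5-C5 to change first, with H5-O3 forming mostly past the saddle point. The forecaster reasoned from thermal shifts of this kind in neutral enones to a figure for the barrier. The forecaster pictured one transition state and no intermediate, so the path would run in a single stage.

You need two conventions for what comes now. Energies are given in electronic energy at B3LYP-D3(BJ)/def2-SVP in the gas phase and a barrier is counted from the minimum at the reactant end of the path, unless something else is named. The bond orders are of Wiberg's kind, in the IAO basis and the charges are IAO charges.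

Where does the transition state lie? The transition state comes at 42% of the stretch of the path in which the bonds change. Look at H5-O3 and H5-C5 there: 42% into the stretch of the path in which the bonds change, the electronic energy at B3LYP-D3(BJ)/def2-SVP in the gas phase stands at 26.6 kcal/mol above the minimum at the reactant end of the path; H5-O3 is 1.24 Å long (bond order 0.42), H5-C5 is 1.39 Å long (0.43).

How high is that saddle point? The calculation gives a barrier of 29.2 kcal/mol above the minimum at the reactant end of the path, in electronic energy at ωB97M-V/def2-TZVP//B3LYP-D3(BJ)/def2-SVP in the gas phase. Along the path itself you have a barrier of 26.6 kcal/mol above the minimum at the reactant end of the path, in electronic energy at B3LYP-D3(BJ)/def2-SVP in the gas phase. The blind forecast of 37.0 kcal/mol for the barrier in electronic energy above the minimum at the reactant end of the path at B3LYP-D3(BJ)/def2-SVP in the gas phase proved 10.4 kcal/mol too high.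

Now the character of the saddle point: the blind forecast that the transition state would be late does not hold: at the transition state the two forming and breaking bonds stand, on average, at 53% of their change in bond order; under 40% counts as early and over 60% as late, so it is central; the per cent of the stretch measures something else, the place on the way.

Do the two bonds change together or one after the other? At the transition state, H5-C5 and H5-O3 are about equally far along. Turning to the sequence: the blind forecast that H5-C5 would change before H5-O3 along the path stays open: the calculation does not settle it.

And the shape of the whole path? The forecast that the path would run in one stage holds: the path runs in one stage.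

Next, look again at H5-O3 and H5-C5: 97% into the stretch of the path in which the bonds change, the electronic energy at B3LYP-D3(BJ)/def2-SVP in the gas phase stands at 14.1 kcal/mol above the minimum at the reactant end of the path; H5-O3 is 0.98 Å long (bond order 0.77), H5-C5 is 1.89 Å long (0.07). The point at 97% of that stretch is not the path's end: its energy stands 4.0 kcal/mol above the minimum at the product end of the path. The step has a reaction energy of 10.1 kcal/mol between the minima at the two ends of the path, in electronic energy at B3LYP-D3(BJ)/def2-SVP in the gas phase.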